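`C/[N:3]=[C:5](C)\[CH:2]=[CH:6]\N`

Which bonds have to be made, and which broken, among N3, C5, C2 and C6 in `C/[N:3]=[C:5](C)\[CH:2]=[CH:6]\N>>C[N:3]1[C:5](C)=[CH:2][CH:6]1N`?

This step is classed by the bonds that change in it: a carbon-nitrogen bond forms, a carbon-carbon single bond becomes a double bond, a carbon-carbon double bond becomes a single bond and a carbon-nitrogen double bond becomes a single bond; the other members are steps that start from one molecule, taken from a public data set and computed anew, that share this pattern. Of a structure only the changing bonds, and which of them have an atom in common, decide on membership; 9 non-hydrogen atoms is the largest member's size.

What is the starting molecule? An open chain runs N3, C5, C2, C6, with an imine at one end and an enamine at the other.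

What sits on those atoms? N3 bears a methyl group and a double bond to C5. C5 bears a second methyl group and C2. C2 bears one hydrogen and a double bond to C6, and C6 bears one hydrogen and an amino group.

Which bond is made? N3 and C6 stand at the two ends of the chain, and C6-N3 forms between them. No bond breaks outright. C2-C6 drops to a single bond, C5-N3 drops to a single bond, and C5-C2 rises to a double bond.

What is new in the product, `C[C:5]1=[CH:2][CH:6](N)[N:3]1C`? A ring of four atoms, one nitrogen and three carbons, now stands where the chain stood. N3 now bears three carbons, and C6 now bears N3, the amino group, one hydrogen and C2.

B3LYP-D3(BJ)/def2-SVP, gas phase, for energies, geometries and harmonic frequencies alike; in this class one molecule passes through the saddle point, and both barriers count from the minimum at the reactant end of the path. The energy that vibrations keep at absolute zero, the zero-point energy, differs between starting point and saddle point: that difference is added to the electronic barrier. A correction of -1.2 kcal/mol leads from this step's barrier of 42.8 kcal/mol in electronic energy to 41.6 kcal/mol with zero-point energy. 212 steps of the class are counted: their median correction is -1.3 kcal/mol, and four of five run from -2.0 kcal/mol to -0.8 kcal/mol; this step's correction lies inside that range. With only the electronic barrier of a further step in hand: take off 1.3 kcal/mol, keep 0.7 kcal/mol as margin; at least four of five counted steps lay inside. Here: 42.8 kcal/mol less 1.3 kcal/mol leaves 41.5 kcal/mol, against 41.6 kcal/mol computed: 0.1 kcal/mol apart, inside the margin.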